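Start with the ring of six reacting atoms at the saddle point of this step, a chair: `CO/[CH:3]=[CH:4]\[CH2:2][O:5][CH:7]=[CH2:6]>>CO[C@@H:3]([CH2:6][CH:7]=[O:5])[CH:4]=[CH2:2]`. Its atoms are C3, C4, C2, O5, C7 and C6.

What do you have on the left? One open chain, with no ring as drawn. A methoxy group stands on C3, and C3 carries a double bond to C4. C4 is joined to the methylene carbon C2, C2 to the oxygen O5, O5 to C7, and C7 carries a double bond to the terminal carbon C6. As drawn, the methoxy group and C2 stand cis across the double bond between C3 and C4. Apart from hydrogens, that methoxy group is the one thing outside the six atoms.

Now walk along the chain from C3 to C6. You cross five links: double, single, single, single, double. What happens to them? Look at the right-hand side. The two ends of the chain are joined: the C6-C3 bond forms. The middle link goes: O5-C2 breaks. The links on either side of that one change next. C7-O5 rises to a double bond, and C2-C4 rises to a double bond. The two outer links give up their double bonds: C6-C7 drops to a single bond, and C4-C3 drops to a single bond.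

What do you get? Again an open chain. O5 is now the oxygen of an aldehyde group at C7, and C7 hangs on the methylene carbon C6. C4 and C2 form a vinyl group on C3. C3 now bears a hydrogen, the methoxy group, the vinyl group and the new bond to C6: four different groups, and the product is drawn as one enantiomer.

How much does it cost to pass through that chair?

Energies are electronic, at B3LYP-D3(BJ)/def2-SVP; the barrier is counted from the minimum at the reactant end of the path; each number in a solvent rests on single points at the gas-phase geometries and is set against the gas phase; 0.5 kcal/mol or less counts as about the same. Through the chair, the calculation finds a barrier of 25.2 kcal/mol in the gas phase. In acetonitrile the conductor-like model lowers the barrier by 1.6 kcal/mol and SMD lowers it by 1.5 kcal/mol. In toluene the conductor-like model lowers the barrier by 0.8 kcal/mol and SMD lowers it by 0.9 kcal/mol. Of the two solvents in the conductor-like model, acetonitrile gives the lower barrier, by 0.8 kcal/mol. The charges are IAO charges. The labelled atoms are C3, C4, C2, O5, C7 and C6 as drawn, and at them C6-C3 forms, O5-C2 breaks, C7-O5 rises to a double bond, C2-C4 rises to a double bond, C6-C7 drops to a single bond and C4-C3 drops to a single bond. The labelled atoms bear 0.34 e more charge, whatever its sign, at the transition state than at the reactant end of the path. Of every 100 steps computed alike whose labelled atoms bear over 0.10 e more charge, signs aside, at the transition state, acetonitrile in the conductor-like model lowers the barrier in 64, leaves it about the same in 20 and raises it in 16: this step is one of the 64 with the lower barrier; in SMD acetonitrile lowers this step's barrier.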